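Start with the groups at the reacting atoms in the drawing: `COc1ccccc1[C:10]1=[C:4](Cl)[C:9](=[O:3])[C:5](=[O:2])[O:8]1>>COc1ccccc1[C:10]([C:4](Cl)=[C:9]=[O:3])=[O:8].[C-:5]#[O+:2]`. The step drawn here, read from left to right, is a loss of carbon monoxide from a furan-2,3-dione to an alpha-oxoketene.

The reactant `COc1ccccc1[C:10]1=[C:4](Cl)[C:9](=[O:3])[C:5](=[O:2])[O:8]1` has a ring of five atoms: O8, C5, C9, C4 and C10. C5 carries O2 as a carbonyl oxygen outside the ring, and its two ring neighbours are the ring oxygen O8 and C9. C9 carries O3 as a second carbonyl oxygen, and this places the two carbonyl carbons C5 and C9 side by side. C4 bears the chlorine and is joined to C10 by the double bond of the ring. C10 bears the aryl group, a benzene ring with a methoxy group on the carbon next to the point of attachment. None of the four ring carbons carries a hydrogen.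

Two bonds break, O8-C5 and C5-C9, and both of them are at C5. C5 leaves with O2 as `[C-:5]#[O+:2]`, drawn with a triple bond, a formal negative charge on C5 and a formal positive charge on O2. The double bond C5-O2 of the reactant is the triple bond of this product. In the other product, `COc1ccccc1[C:10](=[O:8])[C:4](Cl)=[C:9]=[O:3]`, O8-C10 rises to a double bond, and C10 is now a ketone carbon bearing the aryl group. C4-C10 drops to a single bond. C9-C4 rises to a double bond, and C9 now has double bonds to both C4 and O3, the ketene unit of this open chain.

A barrier is counted from the reactant at its lowest located minimum; every structure stays as optimised in the gas phase; a solvent model changes the energy alone; every barrier here is an electronic energy at B3LYP-D3(BJ)/def2-SVP. This step has a barrier of 36.6 kcal/mol in a conductor-like polarizable continuum model of acetonitrile and one of 37.9 kcal/mol in the SMD (solvation model based on density) continuum model of acetonitrile; the shift with the change of model is +1.3 kcal/mol. In the class as counted, 368 steps, eight of ten shifts lie from +0.9 kcal/mol to +1.5 kcal/mol, around a median of +1.2 kcal/mol; this step belongs to those counted and lies within that span. With a further step of the class in view, the barrier in the SMD model of acetonitrile is estimated as the one in the conductor-like model of acetonitrile plus 1.2 kcal/mol, the margin being 0.3 kcal/mol (so far does the span reach from its median); the margin takes up the spread of the shift: how near a continuum model comes to a real solvent is another matter. Worked through for this step, 36.6 kcal/mol plus 1.2 kcal/mol equals 37.8 kcal/mol, beside 37.9 kcal/mol computed in the SMD model of acetonitrile; the gap, 0.1 kcal/mol, lies inside the margin; with nothing added the gap would be 1.3 kcal/mol.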